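Student: How high is the barrier of this step, and what does that number depend on?

Tutor: Start with the drawing: `[CH:6]#[N+:8][NH-:9].COc1ccccc1C[C:7]#[CH:5]>>COc1ccccc1C[c:7]1[nH:9][n:8][cH:6][cH:5]1`. C6 carries one hydrogen and a triple bond to N8, which bears the formal positive charge. N9 bears one hydrogen and the formal negative charge. On the other partner, C5 is the bare end of the triple bond and holds one hydrogen. C7 holds the methylene group, which leads to a benzene ring with a methoxy group on the neighbouring ring carbon. Two bonds form, C6-C5 and N9-C7, and the product `COc1ccccc1Cc1ccn[nH]1` has a new ring of five atoms.

As drawn, from left to right, this step is a 1,3-dipolar cycloaddition of a nitrile imine to an alkyne.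

The forecaster reasoned that two new sigma bonds would replace two pi bonds. It expected the aromatic product ring to add a further gain in energy. The forecaster reasoned that a dipole with only hydrogens on it would be highly reactive, and it expected the benzyl group to slow the addition slightly.

Now for actual energies. Unless something else is named, an energy here is an electronic energy at ωB97M-V/def2-TZVP on geometries from B3LYP-D3(BJ)/def2-SVP in the gas phase and a barrier is counted from the separated molecules. For this saddle point the calculation arrives at a barrier that comes to 8.2 kcal/mol in electronic energy above the separated molecules at ωB97M-V/def2-TZVP//B3LYP-D3(BJ)/def2-SVP in the gas phase. The blind forecast of 11.0 kcal/mol for the barrier in electronic energy above the separated molecules at ωB97M-V/def2-TZVP//B3LYP-D3(BJ)/def2-SVP in the gas phase lies 2.8 kcal/mol over the calculated value.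

Next, ask where the count begins. The two molecules can stand apart, or they can sit together as the complex at the reactant end of the path. Take that second starting point and the same saddle point carries a barrier that comes to 12.8 kcal/mol in electronic energy above the complex of the two partners at ωB97M-V/def2-TZVP//B3LYP-D3(BJ)/def2-SVP in the gas phase. The gap between the two starting points can also be read with the method that made the geometries. Counted from the complex of the two partners the barrier in electronic energy at B3LYP-D3(BJ)/def2-SVP in the gas phase is 6.3 kcal/mol higher than counted from the separated molecules. One caution: in a basis of this size each partner borrows the other's basis functions once the two are close, which lowers the complex and the transition state by a few kcal/mol against the separated molecules (basis-set superposition).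

Now keep the structures fixed and change the method. Here one set of structures, the saddle point and the minima on both sides as optimised at B3LYP-D3(BJ)/def2-SVP, gives a barrier in electronic energy above the separated molecules in the gas phase of 4.8 kcal/mol at B3LYP-D3(BJ)/def2-SVP, 7.7 kcal/mol at M06-2X/6-311+G(d,p), 9.7 kcal/mol at M06-2X/def2-TZVP, 8.4 kcal/mol at ωB97X-D/6-311+G(d,p) and 8.2 kcal/mol at ωB97M-V/def2-TZVP. Take the shifts one at a time. Set against B3LYP-D3(BJ)/def2-SVP, M06-2X/6-311+G(d,p)//B3LYP-D3(BJ)/def2-SVP raises the barrier, counted from the separated molecules, by 2.9 kcal/mol; both barriers are in electronic energy in the gas phase. Next, set against B3LYP-D3(BJ)/def2-SVP, M06-2X/def2-TZVP//B3LYP-D3(BJ)/def2-SVP raises the barrier, counted from the separated molecules, by 4.9 kcal/mol; both barriers are in electronic energy in the gas phase. Finally, set against B3LYP-D3(BJ)/def2-SVP, ωB97X-D/6-311+G(d,p)//B3LYP-D3(BJ)/def2-SVP raises the barrier, counted from the separated molecules, by 3.6 kcal/mol; both barriers are in electronic energy in the gas phase.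

Last comes a continuum around the molecules, tried in four forms. Here the barrier, counted from the separated molecules, rises by 2.8 kcal/mol on the way from the gas phase into a conductor-like polarizable continuum model of acetonitrile, at B3LYP-D3(BJ)/def2-SVP, in electronic energy. Beside that, the barrier, counted from the separated molecules, rises by 1.8 kcal/mol on the way from the gas phase into the SMD (solvation model based on density) continuum model of acetonitrile, at B3LYP-D3(BJ)/def2-SVP, in electronic energy. Turning to the other solvent, the barrier, counted from the separated molecules, rises by 1.6 kcal/mol on the way from the gas phase into a conductor-like polarizable continuum model of toluene, at B3LYP-D3(BJ)/def2-SVP, in electronic energy. With its second model, the barrier, counted from the separated molecules, moves by 0.6 kcal/mol on the way from the gas phase into the SMD (solvation model based on density) continuum model of toluene, at B3LYP-D3(BJ)/def2-SVP, in electronic energy: the two values count as about the same.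

So where does the step lead? The step shows a -113.1 kcal/mol reaction energy in electronic energy between the separate, relaxed molecules of the two sides at ωB97M-V/def2-TZVP//B3LYP-D3(BJ)/def2-SVP in the gas phase. The blind forecast of -78.0 kcal/mol for the reaction energy in electronic energy between the separate, relaxed molecules of the two sides at ωB97M-V/def2-TZVP//B3LYP-D3(BJ)/def2-SVP in the gas phase lies 35.1 kcal/mol over the calculated value. The path shows a -107.2 kcal/mol reaction energy in electronic energy between the minima at the two ends of the path at ωB97M-V/def2-TZVP//B3LYP-D3(BJ)/def2-SVP in the gas phase. The geometries' own method gives a -104.3 kcal/mol reaction energy in electronic energy between the minima at the two ends of the path at B3LYP-D3(BJ)/def2-SVP in the gas phase.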